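The forecaster had the drawing of the molecule, the list of bonds that change, the level and the medium. It had no number from any calculation: no length, no charge, no energy. The reaction as drawn is `N#Cc1ccc([C@@:6]2(c3ccccc3)[CH2:5][C:3](=O)[O:1]2)cc1>>N#Cc1ccc([C:6](c2ccccc2)=[CH2:5])cc1.O=[C:3]=[O:1]`.

As drawn, from left to right, this step is a loss of carbon dioxide from a beta-lactone ([2+2] cycloreversion to an alkene).

What does the drawing itself settle? The beta-lactone has a four-membered ring. Going round it, O1 is bonded to C3, C3 to C5, C5 to C6 and C6 back to O1. C3 also bears the carbonyl oxygen. C6 bears a phenyl group and a benzene ring with a cyano group para to C6. Two bonds break, C5-C3 and C6-O1. C5-C6 rises to a double bond in the alkene, and O1-C3 rises to a double bond in carbon dioxide.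

How should such a ring come apart? The forecaster reasoned that the two cleavages should not be synchronous. It reasoned that loosening C6-O1 would place positive charge on C6, where both aryl groups could stabilise it, and that O1 would keep the negative charge. The forecaster expected C6-O1 to be well advanced at the transition state. It expected C5-C3 to lag and to stay partly bonded.

How high should the barrier be? The forecaster thought that phenyl would be a good stabiliser of that charge. It reasoned that the cyano group would withdraw electrons and make its own ring a poorer one. The forecaster concluded that the barrier should come from a balance between the diaryl stabilisation and this effect of the cyano group.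

What should the transition state look like? The forecaster judged that it should be central, with one bond largely broken and the other only partly stretched in a very exergonic reaction.

Now the geometry, beginning with the carbon-carbon bond of the ring. The computed path has C5-C3 measuring 1.52 Å at the reactant end of the path and C5-C3 measuring 1.68 Å at the transition state. The forecast of 1.85 Å for C5-C3 came out 0.17 Å too long.

The carbon-oxygen bond of the ring is the next question. The optimised structures give C6-O1 measuring 1.47 Å at the reactant end of the path and C6-O1 measuring 2.29 Å at the transition state. The forecast of 2.10 Å for C6-O1 came out 0.19 Å too short.

Which motion takes the ring apart? The vibration that carries it has a single imaginary frequency of 632i cm-1. Within that vibration, C5-C3 makes up 63% of the stretching of the two breaking bonds in the imaginary mode, while C6-O1 makes up 37% of the stretching of the two breaking bonds in the imaginary mode.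

Lengths give the positions of the atoms, and bond orders are the next measure. Charges are IAO charges and bond orders are Wiberg bond orders in the IAO basis, at B3LYP-D3(BJ)/def2-SVP. For the two breaking bonds the calculation has a C5-C3 bond order of 0.69 at the transition state and a C6-O1 bond order of 0.14. The other two bonds of the ring carry a C5-C6 bond order of 1.15 and an O1-C3 bond order of 1.47.

How far along the change do the breaking bonds stand? C5-C3 has made 27% of its change in bond order, and C6-O1 has made 85% of its change in bond order. On average the two breaking bonds stand at 56% of their change in bond order, with a synchronicity of 0.48 at the transition state. The blind forecast that the transition state would be central holds: the saddle point is central. At the transition state, C5-C3 is less advanced than C6-O1, and along the path C6-O1 changes before C5-C3. The path has a single stage.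

What remains is the energy. What follows is free energy (low modes after Grimme, 1 atm) at ωB97M-V/def2-TZVP on geometries from B3LYP-D3(BJ)/def2-SVP in the gas phase wherever nothing else is named, with each barrier counted from the reactant at its lowest located minimum. Between the two sides of the reaction, the calculation gives a reaction energy of -24.7 kcal/mol in free energy (low modes after Grimme, 1 atm) between the separate, relaxed molecules of the two sides at ωB97M-V/def2-TZVP//B3LYP-D3(BJ)/def2-SVP in the gas phase.

Four continuum treatments of the medium bear on the climb, two for each of two solvents. Going from the gas phase to a conductor-like polarizable continuum model of toluene at B3LYP-D3(BJ)/def2-SVP, in electronic energy, lowers the barrier, counted from the reactant at its lowest located minimum, by 3.0 kcal/mol. Going from the gas phase to the SMD (solvation model based on density) continuum model of toluene at B3LYP-D3(BJ)/def2-SVP, in electronic energy, lowers the barrier, counted from the reactant at its lowest located minimum, by 2.4 kcal/mol. Going from the gas phase to a conductor-like polarizable continuum model of acetonitrile at B3LYP-D3(BJ)/def2-SVP, in electronic energy, lowers the barrier, counted from the reactant at its lowest located minimum, by 5.9 kcal/mol. Going from the gas phase to the SMD (solvation model based on density) continuum model of acetonitrile at B3LYP-D3(BJ)/def2-SVP, in electronic energy, lowers the barrier, counted from the reactant at its lowest located minimum, by 5.0 kcal/mol.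

Last comes the height of the barrier across the methods. Keeping the structures of the saddle point and of the minima on both sides as B3LYP-D3(BJ)/def2-SVP gave them, the barrier in free energy (low modes after Grimme, 1 atm) above the reactant at its lowest located minimum in the gas phase is 26.3 kcal/mol at B3LYP-D3(BJ)/def2-SVP, 36.8 kcal/mol at M06-2X/6-31G(d), 28.8 kcal/mol at PBE0-D3(BJ)/def2-TZVP, 35.9 kcal/mol at ωB97X-D/def2-SVP and 33.9 kcal/mol at ωB97M-V/def2-TZVP. The blind forecast of 30.0 kcal/mol for the barrier in free energy (low modes after Grimme, 1 atm) above the reactant at its lowest located minimum at ωB97M-V/def2-TZVP//B3LYP-D3(BJ)/def2-SVP in the gas phase came out 3.9 kcal/mol too low.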